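Student: Which bonds have to be made and broken when this small chain molecule comes apart into two molecules, and what does each reacting atom carry?

Tutor: In `O=[CH:2]/[CH:1]=[CH:7]\[NH2:9]>>[CH:1]#[CH:7].O=[CH:2][NH2:9]` the one bond to make is N9-C2, and the two bonds to break are C2-C1 and N9-C7. This step is classed by the bonds that change in it: a carbon-nitrogen bond forms, a carbon-carbon bond breaks, a carbon-nitrogen bond breaks and a carbon-carbon double bond becomes a triple bond; the other members are steps that start from one molecule, taken from a public data set and computed anew, that share this pattern. In the steps of one class the same bonds change and the same ones share an atom; the members have at most 10 non-hydrogen atoms.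

Let us look at the reactant, `[NH2:9]/[CH:7]=[CH:1]\[CH:2]=O`. It is a chain of five non-hydrogen atoms with an aldehyde group at one end and an amino group at the other, joined through a carbon-carbon double bond. C2 is the aldehyde carbon: it bears the doubly bonded oxygen and one hydrogen, and it is bonded to C1. C1 and C7 share the double bond and each carries one hydrogen. C7 also bears N9, which carries two hydrogens. As drawn, C2 and N9 stand cis across the C7-C1 double bond. N9 changes its carbon partner from C7 to C2, and both of these carbons are bonded to C1. At the saddle point, N9, C2, C1 and C7 form a ring of four atoms. New in the products are the N9-C2 bond of formamide, `[NH2:9][CH:2]=O`, where C2 bears the oxygen, one hydrogen and N9, and the triple C7-C1 bond of acetylene, `[CH:1]#[CH:7]`, where C1 and C7 each bear one hydrogen.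

Both barriers count from the minimum at the reactant end of the path, at B3LYP-D3(BJ)/def2-SVP, with geometries and harmonic frequencies of that level, as an ideal gas at 298.15 K and 1 atm; in this class one molecule passes through the saddle point. Three terms lead from the electronic barrier to the free energy of activation: zero-point energy, thermal enthalpy, and minus the temperature times the entropy, each as a change. -4.0 kcal/mol: that is the correction of this step, whose barrier is 93.9 kcal/mol in electronic energy and 89.9 kcal/mol in free energy. By itself the entropy term is -1.0 kcal/mol: on one molecule's way to the saddle point, translation and nearly all rotation stay as they were. In the 50 steps counted for this class the median correction is -2.6 kcal/mol, four in five from -4.0 kcal/mol to -1.3 kcal/mol; this step's correction lies at the lower end of that range. A margin of 1.4 kcal/mol around the electronic barrier less 2.6 kcal/mol took in at least four in five of these steps: keep it for a further step. On this step the rule predicts 91.3 kcal/mol, the calculation finds 89.9 kcal/mol, 1.4 kcal/mol away, inside the margin.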